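A thiocarbonyl carbon carrying a methylthio group and an aryloxy group, with two linked benzene rings beyond the oxygen, is what the left side of `CS[C:4](=[S:1])[O:5][c:7]1ccc(-c2ccccc2)cc1>>CS[C:4]([S:1][c:7]1ccc(-c2ccccc2)cc1)=[O:5]` puts in front of you. The step drawn here, read from left to right, is a 1,3 shift of an aryl group from oxygen to sulfur in O-aryl thiono compounds. In the reactant, C4 has three neighbours: S1 through a double bond, O5 through a single bond, and the sulfur of the methylthio group through a single bond. O5 has C7 as its second neighbour, so this oxygen bridges the thiocarbonyl carbon and the aryl group. C7 belongs to a six-membered benzene ring, and the ring carbon para to it carries a phenyl group. Both carbons ortho to C7 bear hydrogen, with no substituent beside the reacting ring carbon. S1 has C4 as its sole neighbour, and the molecule as drawn has no formal charge on any atom. One molecule enters the step, with no partner. At the ring carbon, C7-O5 breaks and C7-S1 forms. At the central carbon, C4-S1 drops to a single bond and O5-C4 rises to a double bond. The product is a carbonyl compound: C4 bears the carbonyl oxygen O5 and two sulfurs, one of them S1, which now bridges C4 and the ring at C7. The class here is one where one molecule passes through the saddle point; the barriers stand above the reactant at its lowest located minimum, and B3LYP-D3(BJ)/def2-SVP supplied energies, geometries and harmonic frequencies, for an ideal gas at 298.15 K and 1 atm. Three terms lead from the electronic barrier to the free energy of activation: zero-point energy, thermal enthalpy, and minus the temperature times the entropy, each as a change. This step shows 40.3 kcal/mol as electronic barrier and 40.1 kcal/mol in free energy, hence a correction of -0.2 kcal/mol. The class is counted over 253 steps: their median correction is -1.1 kcal/mol, and four in five of them fall between -1.8 kcal/mol and -0.4 kcal/mol; the step told here lies over that range. On a further step of the class take 1.1 kcal/mol off the electronic barrier and keep a margin of 0.7 kcal/mol: that held in at least four of five counted steps. What the median correction gives here, 39.2 kcal/mol, misses the computed 40.1 kcal/mol by 0.9 kcal/mol: outside the margin.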